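How high is the barrier for this step? Here it is: `[Pd:4]([C@@H:1]([CH2:6]c1c(/C=C/S(=O)(c2ccc(cc2)F)=O)nccc1)C(=O)OC)(<-[P:3](C)(C)c1ccccc1)[Br:2]>>[PdH:4]<-1(<-[CH:1](C(=O)OC)=[CH:6]1c1c(nccc1)/C=C/S(=O)(c1ccc(F)cc1)=O)(<-[P:3](C)(C)c1ccccc1)[Br:2]`. As drawn, the step is a beta-hydride elimination at palladium. Arrows in the drawing mark atoms through which ligands lend electrons to the metal, and neighbouring carbons with arrows are held side-on as one unit. Both geometries and energies were produced by OrbMol v2, a neural network potential. The ligands on Pd4 at the start include dimethylphenylphosphine and bromide. C1 also carries a methyl ester, and C6 carries a pyridine ring whose neighbouring ring carbon bears a vinyl sulfone arm ending in a fluorophenyl ring. By the drawing, Pd4-H6 forms, and C6-H6 breaks; C6 joins Pd4 as part of the bound alkene. At the start H6 and C6 are held by Pd4 in an agostic contact that is not drawn. On Pd4, C1 lies opposite P3 at the start and the former H6 opposite Br2 at the end; forms with the ligands rearranged were not examined. At the end the two groups on the bound alkene stand on opposite sides of the double bond.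

The forecaster worked from the structures, the kind of step and a remark on the starting form, with no number in hand. It read the start as a neutral palladium alkyl with C6-H6 already leaning into the open site opposite Br2, which meant much of the approach had been paid for and the step was mainly a slide of H6 onto Pd4 while C1 and C6 rotated into a side-on alkene. It judged that bromide, a weak competitor, left the growing hydride an easy place to sit, and that the phosphine stayed put while keeping the metal rich enough to accept it. The ester on C1 was taken to make the metal more electrophilic and the agostic contact firmer, deepening the start a little while leading to an alkene that accepts back-donation well. The pyridine ring on C6, with its sulfone arm, was thought to make positive charge on C6 costlier, with conjugation in the forming alkene paying some of that back. It therefore looked for a small barrier, since such shifts at this metal tend to be easy, and for a saddle point lying toward the hydride side, with Pd4-H6 almost at its final length and C6-H6 well stretched.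

On to the calculation. OrbMol v2 imitates ωB97M-V/def2-TZVPD; a small network trained at that level on like steps corrected its electronic energies. Zero-point energy is missing from the electronic energies, while a hydrogen moves in this step. Counting starts at the starting minimum, in gas-phase electronic energy, save where noted. The step takes a climb of 2.9 kcal/mol in electronic energy to the saddle point. The barrier is that of one initial conformer. For the barrier in electronic energy the forecast was 6.0 kcal/mol, 3.1 kcal/mol too high. The end lies at 0.9 kcal/mol in electronic energy against the start, which counts as level. In one direction, forward or back, the barrier is near the error of the method. The thermal terms come from the potential without the correction. With those terms the tally reads 2.2 kcal/mol as the free energy of activation at 298 K and one atmosphere (low modes after Grimme), and the free energy of the step at 298 K comes to 0.5 kcal/mol.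

Now the geometry. C6-H6 passes from 1.20 Å at the start to 1.69 Å in the transition state, and the guess of 1.48 Å for C6-H6 in the transition structure was 0.21 Å too short. Pd4-H6 runs from 1.56 Å in the transition structure to 1.53 Å at the end, and for Pd4-H6 in the transition state the guess was 1.61 Å, 0.05 Å too long. Pd4-C6 is 2.30 Å at the start and 2.25 Å in the transition state. Pd4-C1 moves from 2.04 Å through 2.15 Å at the transition state to 2.26 Å. At the start C1-C6 is 1.48 Å, at the transition state 1.40 Å, at the end 1.37 Å. At the start Pd4-P3 is 2.34 Å, at the transition state 2.28 Å, at the end 2.25 Å, and at the start Pd4-Br2 is 2.43 Å, at the transition state 2.48 Å, at the end 2.52 Å.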